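`C/[C:9]([CH3:3])=[CH:5]/[CH:2]=[N:6]/c1cccc(C(F)F)c1`

The imine nitrogen N6 carries a benzene ring with a difluoromethyl group in the meta position, and the imine carbon C2 is joined to C5. C5 is double-bonded to C9, which bears two methyl groups. One of these methyl groups is C3, the carbon that holds H3. The reaction as drawn is `C/[C:9]([CH3:3])=[CH:5]/[CH:2]=[N:6]/c1cccc(C(F)F)c1>>C[C:9](=[CH2:3])/[CH:5]=[CH:2]\[NH:6]c1cccc(C(F)F)c1`. The step drawn here, read from left to right, is a [1,5] sigmatropic shift of hydrogen from a methyl group, cis to the imine carbon and facing the lone pair of nitrogen, to the nitrogen of a 1-azadiene, giving a dienamine. H3-N6 forms and H3-C3 breaks. C3-C9 rises to a double bond and C5-C2 rises to a double bond, while C9-C5 drops to a single bond and C2-N6 drops to a single bond.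

From these structures the forecaster reasoned that H3 would migrate through a single transition state with no intermediate. It reasoned that H3-C3 would stretch as H3-N6 shortened, in one concerted motion. The forecaster expected H3 to stand roughly midway between C3 and N6, with the transition state near the middle of the path. The forecaster thought that cyclic hydrogen shifts of this type should be hard, and that a nitrogen end should ease them only modestly. It argued that the difluoromethyl group should make N6 a poorer acceptor of hydrogen, and that this should dampen the gain from nitrogen.

Now for the path. The setting, unless another is named: electronic energy, B3LYP-D3(BJ)/def2-SVP, the gas phase, with a barrier measured from the minimum at the reactant end of the path. The bond orders are of Wiberg's kind, in the IAO basis. The bonds to watch are H3-C3 and H3-N6. 26% into the stretch of the path in which the bonds change, the electronic energy at B3LYP-D3(BJ)/def2-SVP in the gas phase stands at 16.4 kcal/mol above the minimum at the reactant end of the path; H3-N6 is 1.63 Å long (bond order 0.15), H3-C3 is 1.14 Å long (0.77).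

Where does the transition state lie? The transition state comes at 44% of the stretch of the path in which the bonds change.

How high is the climb to it? The calculation gives a barrier that comes to 29.1 kcal/mol in electronic energy above the minimum at the reactant end of the path at ωB97M-V/def2-TZVP//B3LYP-D3(BJ)/def2-SVP in the gas phase. For the path itself, the climb comes out as a barrier that comes to 25.2 kcal/mol in electronic energy above the minimum at the reactant end of the path at B3LYP-D3(BJ)/def2-SVP in the gas phase. The blind forecast of 35.0 kcal/mol for the barrier in electronic energy above the minimum at the reactant end of the path at B3LYP-D3(BJ)/def2-SVP in the gas phase turned out 9.8 kcal/mol too high.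

How far have the two bonds at H3 moved at that point? The blind forecast that the transition state would be central holds: at the transition state the two forming and breaking bonds stand, on average, at 52% of their change in bond order; under 40% counts as early and over 60% as late, so it is central; the per cent of the stretch measures something else, the place on the way.

Do H3-C3 and H3-N6 change together or one after the other? The blind forecast that the two bonds would change together along the path is left without a verdict here. For the two bonds themselves, H3-C3 reaches half of its change at 43% of the stretch of the path in which the bonds change, and H3-N6 reaches half of its change at 45% of that stretch.

How many stages does the path run through? The blind forecast that the path would run in one stage holds: along the path the bonds change in one stage.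

Past the transition state, H3-N6 and H3-C3 remain the bonds to read. 76% into the stretch of the path in which the bonds change, the electronic energy at B3LYP-D3(BJ)/def2-SVP in the gas phase stands at 13.0 kcal/mol above the minimum at the reactant end of the path; H3-N6 is 1.03 Å long (bond order 0.79), H3-C3 is 1.80 Å long (0.09). The point at 76% of that stretch is not the path's end: its energy stands 11.6 kcal/mol above the minimum at the product end of the path. Overall the step has a reaction energy that comes to 1.4 kcal/mol in electronic energy between the minima at the two ends of the path at B3LYP-D3(BJ)/def2-SVP in the gas phase.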